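In the step `[BH3-:6][NH3+:1].C/[N:7]=[CH:8]/CC(F)(F)F>>[BH2:6][NH2:1].C[NH:7][CH2:8]CC(F)(F)F`, which bonds have to be made and broken among H1, H6, N7, C8, N1 and B6, and what are the molecules on its two sides?

The step drawn here, read from left to right, is a transfer of two hydrogens from an amine borane to an imine.

H1-N7 and H6-C8 are the two bonds that form, and H1-N1 and B6-H6 are the two that break. C8-N7 drops to a single bond. On the left stand the amine borane `[BH3-:6][NH3+:1]` and the imine `C/[N:7]=[CH:8]/CC(F)(F)F`. The amine borane is one molecule held by the B6-N1 bond, with a formal negative charge on B6 and a formal positive charge on N1. B6 carries three hydrogens, H6 among them, and N1 carries three, H1 among them. In the imine, N7 bears a methyl group, and C8 bears a methylene carbon that carries the trifluoromethyl group. On the right stand two neutral molecules. The first is the aminoborane `[BH2:6][NH2:1]`, which has no formal charge on B6 or N1 as drawn and keeps two hydrogens on each of these atoms. The second is the secondary amine `C[NH:7][CH2:8]CC(F)(F)F`, in which N7 is the amine nitrogen and C8 has become a methylene carbon.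

For both reaction energies the reactant side's energy is taken off the product side's: a difference between the separate, relaxed molecules of the two sides; the class is one in which two molecules become two others; energies, geometries and harmonic frequencies alike come from B3LYP-D3(BJ)/def2-SVP, gas phase. This step's reaction energy is -29.2 kcal/mol in electronic energy and -27.2 kcal/mol with zero-point energy: a correction of +2.0 kcal/mol. The correction is a change in zero-point energy, the energy that every vibration keeps even at absolute zero: the product side's less the reactant side's. Over 2,071 computed steps of every class in which two molecules become two others (up to 23 non-hydrogen atoms), the middle one of the corrections is +1.2 kcal/mol; four in five stay between -0.2 kcal/mol and +1.8 kcal/mol; without a class to go by, the estimate is the electronic reaction energy plus 1.2 kcal/mol, give or take 1.4 kcal/mol. A step run backwards has the opposite correction, though, so that estimate holds only for steps like those counted. In this class by itself 127 steps are counted: a median correction of +1.7 kcal/mol, with four in five from +1.3 kcal/mol to +2.1 kcal/mol; the step told here stands inside that range. The finer rule puts the reaction energy with zero-point energy of a further step of the class at its electronic reaction energy plus 1.7 kcal/mol, margin 0.4 kcal/mol (how far that range reaches from its median); it is the correction's spread that the margin measures: how accurate the reaction energy is at this level is another matter. Worked on this step, the rule by the count of molecules gives -28.0 kcal/mol; computed: -27.2 kcal/mol; 0.8 kcal/mol apart, inside the count's margin of 1.4 kcal/mol. With the class known, -29.2 kcal/mol plus 1.7 kcal/mol comes to -27.5 kcal/mol, which leaves 0.3 kcal/mol to the computed -27.2 kcal/mol, inside the class's margin of 0.4 kcal/mol; the nearer estimate is the class's.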